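Here is the problem as it is set. We take the reaction `C/[CH:9]=[CH:1]\N.[H]/N=[C:6](\C)[OH:8]>>[H]/N=[C:6](\C)[C@@H:1](N)[C@@H:9](C)[OH:8]`, in which the two reactants `C/C=C\N` and `[H]/N=C(\C)O` give the single product `[H]/N=C(\C)[C@@H](N)[C@@H](C)O`. On the convention for the answer: what follows is electronic energy at B3LYP-D3/TZVP in the gas phase wherever nothing else is named, with each barrier counted from the separate reactants, each as the data set optimised it on its own. Bond orders and charges are ours, at B3LYP-D3(BJ)/def2-SVP on the geometries of the RGD1 data set; the energies are that set's own, at B3LYP-D3/TZVP; the set assigned the saddle point to this reaction with a trained classifier, and it reports no path followed from it at a DFT level. How high is the barrier, and where between the two sides does the transition state stand?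

Let us read the structures. In the reactants C1 and C9 share a double bond, with the amino group on C1 and a methyl group on C9. In the other reactant C6 bears a methyl group, the imine nitrogen and the hydroxyl oxygen O8. In the product C6 is bonded to C1, and O8 sits on C9 and is gone from C6. So C6-C1 forms, O8-C9 forms, C6-O8 breaks, and C1-C9 drops to a single bond. The imine double bond on C6 is drawn the same on both sides. The four reacting atoms C6, C1, C9 and O8 make a ring of four atoms at the transition state.

What would one expect from the structures alone? The forecaster reasoned that the polarity of the two partners is mismatched. It reasoned that the nucleophilic carbon of the alkene partner should be C9, while C1 would have to bond to C6. The forecaster thought the amino group could therefore not help the new carbon-carbon bond. The forecaster judged the hydroxyl group a poor leaving group, and it reasoned that the oxygen would have to attack C9 while leaving C6 within a small ring. A four-centre group transfer of this kind was expected to carry a large barrier. For the geometry the forecaster pictured a C6-C1 contact that should still be long and only partly made. It expected C6-O8 to be stretched well beyond its normal length but not yet lost.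

Now the height. For this case the calculation gives a 62.5 kcal/mol barrier in electronic energy at B3LYP-D3/TZVP in the gas phase (above the separate reactants, each as the data set optimised it on its own). On the barrier: the blind forecast of 49.0 kcal/mol for the barrier in electronic energy at B3LYP-D3/TZVP in the gas phase (above the separate reactants, each as the data set optimised it on its own) lies 13.5 kcal/mol under the calculated value. For the balance between the two sides the calculation gives a reaction energy in electronic energy at B3LYP-D3/TZVP in the gas phase (between the molecules of the two sides, each as the data set optimised it on its own) that comes to -4.3 kcal/mol. For the back reaction it gives a reverse barrier in electronic energy at B3LYP-D3/TZVP in the gas phase (above the product as the data set optimised it on its own) that comes to 66.8 kcal/mol.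

Next the ring itself. The calculated saddle point has C6-C1 at 1.79 Å and O8-C9 at 1.94 Å and C6-O8 at 1.55 Å at the transition state. On the new carbon-carbon bond: the forecast of 2.15 Å for C6-C1 is 0.36 Å longer than the calculated value. On the breaking carbon-oxygen bond: the forecast of 1.90 Å for C6-O8 is 0.35 Å longer than the calculated value.

How far has each bond changed? A word on the measure we use: bond orders are Wiberg bond orders in the IAO basis and charges are IAO charges, at B3LYP-D3(BJ)/def2-SVP on the data set's geometries. The calculation gives a C6-C1 bond order of 0.62 at the transition state and an O8-C9 bond order of 0.39. Beside them stand a C6-O8 bond order of 0.73 and a C1-C9 bond order of 1.16. In shares of the change: C6-C1 stands at 64% of its change in bond order, O8-C9 stands at 41% of its change in bond order, and C6-O8 stands at 33% of its change in bond order. On the two forming bonds: at the transition state, O8-C9 is less advanced than C6-C1. On the two bonds at C6: at the transition state, C6-O8 is less advanced than C6-C1. Over the whole ring, the three forming and breaking bonds have made 46% of their change in bond order on average at the transition state, and the transition state is central.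

In short: a barrier of 62.5 kcal/mol in electronic energy at B3LYP-D3/TZVP in the gas phase (above the separate reactants, each as the data set optimised it on its own); a central transition state.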